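Start with the groups that sit beside the reacting atoms in `Cl[C:5]#[N+:9][O-:4].C[C@H](Br)[CH:1]=[O:3]>>C[C@H](Br)[C@H:1]1[O:4][N:9]=[C:5](Cl)[O:3]1`. As drawn, from left to right, this step is a 1,3-dipolar cycloaddition of a nitrile oxide to a carbonyl group. What sits at those atoms? One molecule, `[O-:4][N+:9]#[C:5]Cl`, is a nitrile oxide, and you can read it as a short chain: C5, then N9, then O4. C5 carries a chlorine and has a triple bond to N9. N9 has a formal positive charge and carries nothing beyond C5 and O4. O4 is the end of the chain and has a formal negative charge.

The other molecule, `C[C@H](Br)[CH:1]=[O:3]`, is an aldehyde. C1 carries a hydrogen and has a double bond to O3. Its remaining neighbour is a stereocentre that bears a bromine, a methyl group and a hydrogen. You will find that none of the bonds at this stereocentre stands among those that change as the step is drawn, but the bromine does sit one carbon away from C1.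

Now, which bonds change? C5-O3 forms between the chlorine-bearing carbon and the carbonyl oxygen, and O4-C1 forms between the end oxygen of the nitrile oxide and the carbonyl carbon. Within the two molecules, C5-N9 drops to a double bond and O3-C1 drops to a single bond.

What is new in `C[C@H](Br)[C@H:1]1[O:4][N:9]=[C:5](Cl)[O:3]1`? It has a five-membered ring of two carbons, two oxygens and one nitrogen, and it carries no formal charges. C5 now bears its chlorine, O3 and a double bond to N9. C1 now bears O3, O4, its hydrogen and the bromine-bearing stereocentre, and it is drawn as a new stereocentre itself.

Barriers from the separated molecules, in electronic energy, in the gas phase, on geometries optimised at B3LYP-D3(BJ)/def2-SVP. This step's barrier reads 5.3 kcal/mol at B3LYP-D3(BJ)/def2-SVP and 7.2 kcal/mol at B3LYP-D3(BJ)/def2-TZVP, a move by +1.9 kcal/mol. The 47 steps of its class computed alike show +2.7 kcal/mol in the median for that change, eight of ten between +1.5 kcal/mol and +3.6 kcal/mol: this step lies inside that span. For a next step of this class computed alike: add the class's median to the barrier at B3LYP-D3(BJ)/def2-SVP and allow for 1.2 kcal/mol: in eight of ten or more of these steps the sum lay that near the barrier at B3LYP-D3(BJ)/def2-TZVP. For this step the sum is 8.0 kcal/mol and the barrier at B3LYP-D3(BJ)/def2-TZVP 7.2 kcal/mol: 0.8 kcal/mol apart, within the allowance; without the median added the miss is 1.9 kcal/mol; this step is itself among the 47 steps counted.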